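In `O=S(=O)(c1ccccc1)[N:4]=[N+:2]=[N-:8].CC(=O)O[CH:6]=[CH2:3]>>CC(=O)O[C@@H:6]1[N:4](S(=O)(=O)c2ccccc2)[N:2]=[N:8][CH2:3]1`, which bonds have to be made and broken?

The step drawn here, read from left to right, is a 1,3-dipolar cycloaddition of an azide to an alkene.

Two bonds have to be made, N4-C6 and N8-C3, and neither exists in the starting molecules. No bond breaks outright: N4-N2 drops to a single bond, and C6-C3 drops to a single bond. N8-N2 is drawn as a double bond on both sides of the arrow.

Now take each molecule in turn. The azide is a chain of three nitrogens, N4, N2 and N8, with a formal plus charge on N2 and a formal minus charge on N8. N4, the end of the chain joined to sulfur, carries a benzenesulfonyl group: a sulfur atom with two doubly bonded oxygens and a phenyl ring. N8, at the other end, carries no substituent.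

The second molecule is vinyl acetate, with its carbon-carbon double bond between C6 and C3. C6 bears one hydrogen and the oxygen of the acetate group, and C3 is a methylene end with two hydrogens. The drawing fixes how the ends pair up: the substituted nitrogen N4 meets the substituted carbon C6, and the bare nitrogen N8 meets the methylene end C3.

At the saddle point the reacting atoms N4, N2, N8, C3 and C6 form a ring of five atoms.

The product holds a new five-membered ring of three nitrogens and two carbons, drawn without formal charges. In it N4 bears the sulfonyl group, C6 is a drawn stereocentre with the acetate oxygen and one hydrogen, and the one double bond of the ring lies between N2 and N8.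

Counted from the separated molecules; in this class two molecules meet at the saddle point; all at B3LYP-D3(BJ)/def2-SVP, geometries and harmonic frequencies too, as ideal gases at 298.15 K and 1 atm each. The Gibbs free energy of activation is the electronic barrier plus the changes in zero-point energy and thermal enthalpy, plus the entropy term, which is minus the temperature times the change in entropy. This reaction's barrier: 8.1 kcal/mol in electronic energy, 23.8 kcal/mol in free energy; the correction is +15.7 kcal/mol. By itself the entropy term is +15.1 kcal/mol: two molecules that moved freely are one unit at the saddle point, and that motion is now vibration. In the 470 reactions counted for this class the median correction is +13.9 kcal/mol, four in five from +12.9 kcal/mol to +15.1 kcal/mol; here it lies over that range. A margin of 1.2 kcal/mol around the electronic barrier plus 13.9 kcal/mol took in at least four in five of these reactions: keep it for a further reaction. This reaction's own sum, 22.0 kcal/mol, misses the computed 23.8 kcal/mol by 1.8 kcal/mol: outside the margin. This step's electronic barrier is better taken from ωB97M-V/def2-TZVP, which on the same geometries gives 16.9 kcal/mol.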